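How far along its path does the saddle point of this step lie, and does the step go with its class?

We begin at the reactant end of the path, before any bond has started to change. The step as drawn is `O=[C:1]1[CH2:2]/[C:5](=C/c2ncco2)[O:4]1>>O=[C:1]=[O:4].C(c1ncco1)=[C:5]=[CH2:2]`. The step drawn here, read from left to right, is a loss of carbon dioxide from a 4-alkylidene beta-lactone to an allene.

Take the reactant `O=[C:1]1[CH2:2]/[C:5](=C/c2ncco2)[O:4]1` atom by atom. Its small ring has four atoms, and going round it we meet C1, C2, C5 and O4. C1 is the carbonyl carbon: it carries a doubly bonded oxygen outside the ring and is joined by single bonds to C2 and to O4. The ring therefore holds an ester group closed on itself, and that is the lactone of the name. C2 is a methylene carbon with two hydrogens, standing between C1 and C5. O4 is the ring oxygen, standing between C1 and C5 on the opposite side. C5 bears no hydrogen. It has single bonds to C2 and O4 and a double bond to a carbon outside the ring. That outer carbon carries one hydrogen and an oxazole ring, a five-membered ring joined through the carbon that stands between its nitrogen and its oxygen. The oxazole ring thus stands one atom away from C5, and C1, C2 and O4 carry nothing beyond what has been named.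

Now the bonds. Two bonds break, C2-C1 and O4-C5, and they are opposite sides of the four-membered ring. The other two sides stay and change their order: C2-C5 rises to a double bond, and C1-O4 rises to a double bond. One molecule becomes two. C1 leaves with O4 and its carbonyl oxygen as carbon dioxide, `O=C=O`. C2 and C5 stay with the outer carbon in the allene `[CH2:2]=[C:5]=Cc1ncco1`. In that allene C5 is the central carbon, with a double bond to C2 on one side and a double bond to the outer carbon on the other, and C2 is now a methylene end. The oxazole ring is drawn alike on both sides, and no bond to hydrogen changes.

At B3LYP-D3(BJ)/def2-SVP in the gas phase: electronic energies, counted from the minimum at the reactant end of the path; a bond's progress is the share made of its change in Wiberg bond order between the path's two ends. This step's barrier is 51.7 kcal/mol and its reaction energy -4.1 kcal/mol. At the saddle point C2-C1 measures 1.85 Å (bond order 0.49) and O4-C5 measures 2.10 Å (bond order 0.22). At the saddle point the two breaking bonds have come 63% of their way on the mean; its class, 39 steps computed alike, has a median of 61%, with eight of ten from 60% to 63%: this step lies at the upper edge of that span, within a point of its end. Cut in two at their median reaction energy, -3.5 kcal/mol, these steps stand so: the more downhill half has its saddle points at a median of 62%, the other half at 61%: within a point of each other: in this class the two halves do not part; this step is of the more downhill half. Three classes, computed alike and ordered by their median reaction energies, each with that median and, behind it, the median of how far the bonds have come at its saddle points: a gas-phase four-centre addition of a single alcohol molecule across the two carbons of a ketene, 31 steps: -38.8 kcal/mol, 46%; a transfer of two hydrogens from an amine borane to a carbonyl group, 166 steps: -16.4 kcal/mol, 38%; this step's class, 39 steps: -3.5 kcal/mol, 61%. In 0 of every 100 steps of this step's class the bond that stands in C2-C1's place is further along at the saddle point than the one in O4-C5's, in 97 the other way round; in 3 the two are level or no call can be made; in this step O4-C5 is the further along. On a next step of this step's class allow for 2 points to either side of the class's median: eight of ten or more of its steps lie within that.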